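As drawn, the reactant `[H]/N=[C:1](/N)[CH2:9][C:6]1(N)C[NH:5]1` holds a three-membered ring made of N5, C6 and an unlabelled methylene carbon. C6 bears an amino group and the methylene carbon C9, and C9 is joined in turn to C1. C1 is the carbon of an amidine unit, with an imine nitrogen and an amino nitrogen as its other neighbours. In the product `[H]/N=[C:1](/N)[NH:5]C[C:6](N)=[CH2:9]` the same C1 sits on N5. The bond N5-C1 forms, C1-C9 breaks and the ring bond N5-C6 breaks, while C6-C9 rises to a double bond. The atoms N5, C1, C9 and C6 make up the four-membered ring of the transition state.

What would one anticipate from these structures alone? The forecaster reasoned that C1 should be open to attack by the ring nitrogen N5. It expected N5-C1 to build up before N5-C6 gives way. The forecaster pictured the new bond pushing C9 off C1, and it reasoned that the closing of the C6-C9 double bond would then expel N5 from C6. Bond formation followed by the two cleavages should, in the forecaster's view, give a path in two stages through a single transition state. The forecaster argued that cutting a carbon-carbon bond in a neutral molecule should be costly, and it expected ring opening to pay back only part of that cost. The transition state was expected to lie midway along the path.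

Two conventions are needed for the walk along the computed path. On the energies, what follows is electronic energy at B3LYP-D3(BJ)/def2-SVP in the gas phase wherever nothing else is named, with each barrier counted from the minimum at the reactant end of the path. On the electronic descriptors, the charges are IAO charges and the bond orders are of Wiberg's kind, in the IAO basis.

The place to look in the middle of the path is the four-membered ring, where all three changing single bonds can be inspected at once: 50% into the stretch of the path in which the bonds change, the electronic energy at B3LYP-D3(BJ)/def2-SVP in the gas phase stands at 58.9 kcal/mol above the minimum at the reactant end of the path; N5-C1 is 1.85 Å long (bond order 0.51), C1-C9 is 1.62 Å long (0.82), N5-C6 is 2.17 Å long (0.24). This point lies beside the saddle point, for which the calculation locates the position as follows: the transition state comes at 51% of the stretch of the path in which the bonds change. Concerning that position, the blind forecast that the transition state would be central holds: judged by how far the bond changes have come, the transition state is central.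

The height of the saddle point comes next. The path's own level yields a barrier of 58.9 kcal/mol in electronic energy above the minimum at the reactant end of the path at B3LYP-D3(BJ)/def2-SVP in the gas phase. A single-point refinement on the same geometry returns a barrier of 62.3 kcal/mol in electronic energy above the minimum at the reactant end of the path at ωB97M-V/def2-TZVP//B3LYP-D3(BJ)/def2-SVP in the gas phase. The blind forecast of 38.0 kcal/mol for the barrier in electronic energy above the minimum at the reactant end of the path at B3LYP-D3(BJ)/def2-SVP in the gas phase was 20.9 kcal/mol too low.

Beyond the saddle point the carbon-carbon bond between the amidine carbon and the methylene carbon is the one to watch, alongside what remains of the ring bond: 74% into the stretch of the path in which the bonds change, the electronic energy at B3LYP-D3(BJ)/def2-SVP in the gas phase stands at 44.1 kcal/mol above the minimum at the reactant end of the path; N5-C1 is 1.54 Å long (bond order 0.90), C1-C9 is 1.89 Å long (0.44), N5-C6 is 2.28 Å long (0.05).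

The remaining question is the sequence of the bond changes. For the new bond and the carbon-carbon bond the analysis is definite: along the path N5-C1 changes before C1-C9. For the ring bond likewise, along the path C1-C9 lags behind N5-C6. The forecaster's guess that C9 would be pushed off C1 before N5 left C6 therefore does not hold. Between the two bonds at nitrogen the matter is this: the blind forecast that N5-C1 would change before N5-C6 along the path has the numbers leaning against it: they put N5-C6 ahead, though not by enough on every measure for a firm call. As to the overall form of the profile, the forecast that the path would run in two stages does not hold: the path has a single stage.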